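On `CC(=O)[C:7]#[N+:9][N-:3]C` an acetyl group sits on C7 and a methyl group on N3, with N9 between them; on `C1CC1[N:1]=[CH2:5]` a cyclopropyl ring sits on N1, and C5 is a methylene end carrying two hydrogens. The product as drawn is `CC(=O)[C:7]1=[N:9][N:3](C)[CH2:5][N:1]1C1CC1`. The step drawn here, read from left to right, is a 1,3-dipolar cycloaddition of a nitrile imine to an imine. In the nitrile imine the chain runs from C7 through N9 to N3, with a triple bond C7-N9, a formal positive charge on N9 and a formal negative charge on N3. The imine brings a double bond N1-C5. Two bonds are new on the product side: C7-N1 and N3-C5. Each of them joins an end of the three-atom chain, C7 or N3, to an end of the imine, N1 or C5. No bond is gone outright in the drawing. N1-C5 drops to a single bond, and C7-N9 is drawn as a double bond in the product. C7, N9, N3, C5 and N1 make up a five-membered ring of three nitrogens and two carbons. The product is drawn with neither formal charge. A reaction energy is the difference between the separate, relaxed molecules of the two sides; all energies are electronic energies in the gas phase; the geometries come from B3LYP-D3(BJ)/def2-SVP and stay the same at both levels. For this step the calculation gives a reaction energy of -61.9 kcal/mol at B3LYP-D3(BJ)/def2-SVP and of -64.9 kcal/mol at ωB97M-V/def2-TZVP: the reaction energy shifts by -3.0 kcal/mol. Within the class, over 49 counted steps, the median shift is -3.0 kcal/mol, with eight of ten between -4.9 kcal/mol and -1.7 kcal/mol; among those counted, this step lies inside that span. For a further step in this class, the class's rule gives that step's reaction energy at ωB97M-V/def2-TZVP as the one at B3LYP-D3(BJ)/def2-SVP less 3.0 kcal/mol, usually to within 1.9 kcal/mol (how far that span reaches from its median); such a margin covers the move from one level to the other and says nothing of the error left at the second. On this step -61.9 kcal/mol less 3.0 kcal/mol gives -64.9 kcal/mol, which is the value computed at ωB97M-V/def2-TZVP to the tenth.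

How often such an estimate holds was counted on some computed cases of the class; for further cases it may hold less often.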